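A: Begin with what the forecaster could see: the two structures, `[H]/N=C(/O)C(N)C=O` and `N/C=C(\O)NC=O`, the list of bonds that change, the level and the medium. What stayed hidden was every energy, every length and every bond order of the calculation.

B: And what do the drawings say?

A: In the labelled reaction `[H]/[N:5]=[C:9](/O)[CH:6](N)[CH:3]=O>>N/[CH:6]=[C:9](\O)[NH:5][CH:3]=O` the formyl carbon C3 sits on C6, the carbon that also bears the amino group. C6 is joined to C9, which bears the hydroxyl group and is doubly bonded to N5. C6-C3 breaks and C3-N5 forms. In the product the double bond is drawn between C6 and C9, and N5 is singly bonded to C9. The reacting atoms C3, C6, C9 and N5 form a ring of four atoms at the transition state.

B: How did the forecaster get from there to a barrier?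

A: The forecaster reasoned that the migrating carbon would have to be partly bonded to both ends of the small ring at once. That should cost energy. The forecaster thought two things would soften the cost. It reasoned that the lone pair on N5 could attack the formyl carbon much as in an addition to a carbonyl group. It also expected the hydroxyl and amino groups to support the developing double bond.

B: And the geometry of the saddle point?

A: The forecaster expected the new bond to be moderately formed and the old bond to be moderately stretched. It guessed that the breaking bond would be the longer of the two. It argued that the carbon-carbon bond should give way reluctantly. As for position, the forecaster expected a product below the reactant and concluded that the transition state would be central.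

B: Then the calculation. Start with the lengths; where does the old bond begin?

A: The optimised path has C6-C3 measuring 1.54 Å at the reactant end of the path. At the saddle point one finds C6-C3 measuring 2.13 Å at the transition state. The forecast of 2.05 Å for C6-C3 is 0.08 Å shorter than the calculated value and counts as a hit.

B: What about the new bond?

A: The same structure shows C3-N5 measuring 1.95 Å. On that distance, the forecast of 1.95 Å for C3-N5 is exactly the calculated value and counts as a hit. Its end point is C3-N5 measuring 1.35 Å at the product end of the path.

B: Lengths are one gauge. How far have the bonds come in bond order?

A: A word on definitions: the bond orders are of Wiberg's kind, in the IAO basis and the charges are IAO charges, at B3LYP-D3(BJ)/def2-SVP. The saddle point carries a bond order of 0.42 for C3-N5 at the transition state and a bond order of 0.32 for C6-C3. In terms of progress, C3-N5 stands at 32% of its change in bond order, and C6-C3 stands at 70% of its change in bond order.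

B: And the two bonds of the three-atom unit?

A: Computed there are a bond order of 1.22 for C6-C9 and a bond order of 1.21 for C9-N5.

B: Where does that place the saddle point along the path?

A: The two forming and breaking bonds have made 51% of their change in bond order on average. Regarding the position: the blind forecast that the transition state would be central holds: the transition state is central.

B: Does the path have more than one phase?

A: Along the path the bonds change in one stage.

B: Now the energies. What is the convention?

A: For everything that comes next, barriers are counted from the minimum at the reactant end of the path; unless something else is named they are given in electronic energy, in the gas phase, at ωB97M-V/def2-TZVP//B3LYP-D3(BJ)/def2-SVP. Between the ends the calculation gives a -3.5 kcal/mol reaction energy in electronic energy between the minima at the two ends of the path at ωB97M-V/def2-TZVP//B3LYP-D3(BJ)/def2-SVP in the gas phase.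

B: How high is the climb?

A: The formyl shift has a barrier of 55.6 kcal/mol in electronic energy above the minimum at the reactant end of the path at ωB97M-V/def2-TZVP//B3LYP-D3(BJ)/def2-SVP in the gas phase. The blind forecast of 38.0 kcal/mol for the barrier in electronic energy above the minimum at the reactant end of the path at ωB97M-V/def2-TZVP//B3LYP-D3(BJ)/def2-SVP in the gas phase lies 17.6 kcal/mol under the calculated value.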